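`c1csc(/[CH:5]=[CH:2]/[CH:8]=[CH2:9])c1.C[N:6]=[O:3]>>C[N:6]1[C@@H:5](c2cccs2)[CH:2]=[CH:8][CH2:9][O:3]1`

`[CH2:5]=[CH:2][CH:8]=[CH2:9].C[N:6]=[O:3]>>C[N:6]1[CH2:5][CH:2]=[CH:8][CH2:9][O:3]1`

One class holds both reactions shown: taken from left to right as drawn, either one is a hetero-Diels-Alder reaction of a diene with a heterodienophile.

Both reactions use the same partner, in which N6 carries a methyl group and a double bond to O3, and in both the other partner is a chain of four carbons, C5, C2, C8 and C9 in that order, with a double bond at each end. On the left-hand side of each reaction stand these two separate molecules. On the right-hand side stands one molecule with a ring of six atoms, running N6, C5, C2, C8, C9, O3 and back to N6. Between the two sides, in the 2-thienyl member and the hydrogen member alike, C5-N6 forms and C9-O3 forms. C5-C2 drops to a single bond, C8-C9 drops to a single bond, N6-O3 drops to a single bond, and C2-C8 rises to a double bond. The one changed group sits on C5. On the left-hand side of the hydrogen member, C5 is an end carbon with two hydrogens. In the 2-thienyl member, a 2-thienyl ring takes the place of one of those hydrogens, joined to C5 through the ring carbon beside the sulfur. On the right-hand side the group stays on C5, now a ring carbon bonded to N6.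

Right-hand side less left-hand side, taken between the separate, relaxed molecules of the two sides: that is either member's reaction energy; at neither level is a structure relaxed again: reactants and products stand as optimised at B3LYP-D3(BJ)/def2-SVP; a difference of 1.0 kcal/mol or less is too close to call; above that, the lower reaction energy is the more negative or less positive one; neither the kind of energy nor the medium changes: each number is an electronic reaction energy in the gas phase.

At B3LYP-D3(BJ)/def2-SVP, -30.3 kcal/mol is computed as the reaction energy of the 2-thienyl member, -36.1 kcal/mol as that of the hydrogen member; the hydrogen member's reaction energy is the lower of the two, by 5.8 kcal/mol.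

At B3LYP-D3(BJ)/def2-TZVP the 2-thienyl member shows a reaction energy of -23.2 kcal/mol, the hydrogen member one of -28.9 kcal/mol; the hydrogen member's reaction energy is the lower of the two, by 5.7 kcal/mol.

On paper, the hydrogen member's reaction forwards and the 2-thienyl member's backwards add up to an exchange, whose energy is the hydrogen member's reaction energy less the 2-thienyl member's.

Putting B3LYP-D3(BJ)/def2-TZVP in place of B3LYP-D3(BJ)/def2-SVP shifts the 2-thienyl member's reaction energy by +7.1 kcal/mol and the hydrogen member's by +7.2 kcal/mol; that takes the difference from -5.8 kcal/mol to -5.7 kcal/mol: a change of 0.1 kcal/mol.

For this class the count runs over 527 pairs, which draw on 530 reactions: the median shift of a reaction energy is 6.7 kcal/mol in size, the median change of a difference 0.4 kcal/mol; eight in ten differences change by 1.0 kcal/mol or less; for the 381 pairs that can be ranked at B3LYP-D3(BJ)/def2-SVP, the ranking at B3LYP-D3(BJ)/def2-TZVP is the same in 360, reversed in 2 and too close to call in 19; this pair was itself counted.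

On a further pair from this class, no correction is applied: the difference at B3LYP-D3(BJ)/def2-SVP is taken over at B3LYP-D3(BJ)/def2-TZVP, and eight times out of ten that misses by 1.0 kcal/mol or less; the ranking is kept in 360 of 381 ranked pairs; single reaction energies are shifted at least twice as much, 6.7 kcal/mol against 0.4 kcal/mol in the median; the 1.0 kcal/mol reflects how the differences scatter, not how accurate either level is.

In this pair the difference changes by 0.1 kcal/mol, within the rule's 1.0 kcal/mol; at B3LYP-D3(BJ)/def2-SVP as at B3LYP-D3(BJ)/def2-TZVP, the lower reaction energy belongs to the hydrogen member.

How often such an estimate holds was counted on some computed cases of the class; for further cases it may hold less often.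

B3LYP-D3(BJ)/def2-TZVP puts the reaction energies too high: on the same geometries ωB97M-V/def2-TZVP gives -32.6 kcal/mol for the 2-thienyl member and -35.2 kcal/mol for the hydrogen member.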